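Which bonds have to be made and broken between the labelled atoms of `C[C:7](/[CH:5]=[C:6](/c1ccccc1)[CH:1]=[CH2:4])=[C:2]=O>>C[C:7]1=[CH:5][C:6](c2ccccc2)=[CH:1][CH2:4][C:2]1=O`? The step drawn here, read from left to right, is a six-electron ring closure of a dienylketene to a cyclohexa-2,4-dienone. Start on the left with the open chain, and read it from the ketene end. C2 carries the oxygen by a double bond and stands double-bonded to C7 as well. C7 bears a methyl group and a single bond to C5. C5 carries one hydrogen and is double-bonded to C6. C6 bears the phenyl group and a single bond to C1, and C1 is double-bonded to C4, a methylene end. What has to form? One bond: C2-C4, joining the ketene carbon to that methylene end, and it closes the chain into a six-membered ring. No bond breaks outright. Which bonds at those two atoms change? C2-C7 drops to a single bond, and C1-C4 drops to a single bond. What about the middle of the chain? C5-C6 drops to a single bond, while C7-C5 rises to a double bond and C6-C1 rises to a double bond. In the product, C2 is a ring ketone carbon bearing the oxygen and bonded to C4 and C7, and C4 is a ring methylene group between C1 and C2. The two barriers told here count from the minimum at the reactant end of the path; in this class one molecule passes through the saddle point; all at B3LYP-D3(BJ)/def2-SVP, geometries and harmonic frequencies too, as an ideal gas at 298.15 K and 1 atm. Three terms lead from the electronic barrier to the free energy of activation: zero-point energy, thermal enthalpy, and minus the temperature times the entropy, each as a change. In free energy the barrier of this step reads 6.9 kcal/mol, in electronic energy 6.2 kcal/mol: they differ by the correction, +0.7 kcal/mol. The entropy term alone comes to +1.6 kcal/mol: a single molecule keeps its translation and nearly all its rotation on the way to the saddle point. +1.0 kcal/mol is the median correction over 66 of the class's steps, and +0.6 kcal/mol to +1.3 kcal/mol holds four in five of them; the step told here lies inside that range. Adding 1.0 kcal/mol to the electronic barrier of each of these steps gave the one in free energy to within 0.4 kcal/mol in at least four cases in five: the margin to keep. Checked on this step itself: 7.2 kcal/mol from the rule, 6.9 kcal/mol from the calculation, a distance of 0.3 kcal/mol, inside the margin.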